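Notes to self on the hydrogen shift in `CCC1=CC=CCC1`. Start from the drawing, with labels: `CC[C:5]1=[CH:7][CH:2]=[CH:3]C[CH2:8]1`. The ring has six atoms. C5 carries the ethyl group and is double-bonded to C7. C7 is joined to C2, and C2 is double-bonded to C3, so the two double bonds are conjugated. C8 is a saturated ring carbon next to C5, and it carries H8. One further unlabelled methylene sits between C3 and C8 and closes the ring. The ethyl group stands on C5, which is neither the carbon that gives up H8 nor the one that receives it.

The product is `CC[C:5]1=[CH:8]C[CH2:3][CH:2]=[CH:7]1`. H8-C8 breaks and H8-C3 forms. In the drawing C8-C5 rises to a double bond and C7-C2 rises to a double bond. C5-C7 drops to a single bond, and C2-C3 drops to a single bond. The chain that links the two ends runs from C8 through C5, C7 and C2 to C3.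

What would one expect from the structures alone? The forecaster reasoned that the ring keeps C8 and C3 near each other, so that H8 could pass through a bridging position bound in part to both carbons. It reasoned that the double bonds would reorganise along with the moving hydrogen, so the two bonds to H8 should change simultaneously. The forecaster thought the ethyl group would disturb the symmetry of the transfer only slightly, so H8 should sit about midway at the top. A single smooth stage with no intermediate was expected. For the height, the forecaster assumed a moderate barrier for a ring-bound shift of this kind.

Now the path itself, from the reactant end. Conventions: the level is B3LYP-D3(BJ)/def2-SVP in the gas phase and the energies are given in electronic energy, unless something else is named; a barrier is counted from the minimum at the reactant end of the path; also, bond orders are Wiberg bond orders in the IAO basis.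

The thing to watch is where H8 stands between its two carbons. Near the start of the stretch, at 8% of the stretch of the path in which the bonds change the electronic energy at B3LYP-D3(BJ)/def2-SVP in the gas phase is 20.9 kcal/mol above the minimum at the reactant end of the path, with H8-C3 at 2.00 Å (bond order 0.05), H8-C8 at 1.13 Å (0.86).

Where is the top? The calculation finds that the transition state lies at 50% of the stretch of the path in which the bonds change. On its position, the blind forecast that the transition state would be central holds: judged by how far the bond changes have come, the transition state is central.

Next, look at H8 on the product side of the top, again through its two distances. There, at 80% of the stretch of the path in which the bonds change the electronic energy at B3LYP-D3(BJ)/def2-SVP in the gas phase is 29.1 kcal/mol above the minimum at the reactant end of the path, with H8-C3 at 1.19 Å (bond order 0.80), H8-C8 at 1.84 Å (0.10).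

How do the two bonds to H8 stand in sequence? H8-C8 reaches half of its change at 48% of the stretch of the path in which the bonds change, and H8-C3 reaches half of its change at 52% of that stretch. The blind forecast that the two bonds would change together along the path holds: along the path H8-C8 and H8-C3 change together.

As for the shape of the profile, the forecast that the path would run in one stage holds: the path runs in one stage.

Last question: how high is the climb? The path's own top corresponds to a barrier in electronic energy above the minimum at the reactant end of the path at B3LYP-D3(BJ)/def2-SVP in the gas phase that comes to 43.8 kcal/mol. A single-point energy on the same geometries yields a barrier in electronic energy above the minimum at the reactant end of the path at ωB97M-V/def2-TZVP//B3LYP-D3(BJ)/def2-SVP in the gas phase that comes to 45.1 kcal/mol. Concerning the height, the blind forecast of 27.0 kcal/mol for the barrier in electronic energy above the minimum at the reactant end of the path at B3LYP-D3(BJ)/def2-SVP in the gas phase was 16.8 kcal/mol too low.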